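`CC(C)[S@@:9](=[O:4])[S:5][CH2:2]c1cccc([N+](=O)[O-])c1`

Three bonds have to be made or broken: H2-O4 forms, H2-C2 breaks and S5-S9 breaks, in the reaction `CC(C)[S@@:9](=[O:4])[S:5][CH2:2]c1cccc([N+](=O)[O-])c1>>CC(C)[S:9][OH:4].O=[N+]([O-])c1cccc([CH:2]=[S:5])c1`. On the left, S9 carries an isopropyl group, the oxygen O4 and the sulfur S5. S5 is joined to C2, and C2 carries H2 and a benzene ring with a nitro group in the meta position. On the right, the former H2 is bonded to O4, and O4 stays on S9 in one molecule, where O4-S9 drops to a single bond. In the other molecule, C2-S5 rises to a double bond, and C2 keeps the ring. S5-S9 is the link that joins the two fragments. H2 has to travel from C2 to O4. The left side is one molecule and the right side two, so the step splits one reactant into two products. No bond of the ring or of the nitro group changes as drawn. As drawn, from left to right, this step is a syn elimination of a thiosulfinate over five centres, giving a thiocarbonyl compound and a sulfenic acid.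

Energies and bond orders are needed from here on. Here the level is B3LYP-D3(BJ)/def2-SVP in the gas phase, energies are told in electronic energy and a barrier is measured from the minimum at the reactant end of the path, save where something else is named. Further, by bond order is meant the Wiberg bond order in the IAO basis, by charge the IAO charge.

The bonds to look at are H2-O4, H2-C2 and S5-S9. 24% into the stretch of the path in which the bonds change, the electronic energy at B3LYP-D3(BJ)/def2-SVP in the gas phase stands at 6.1 kcal/mol above the minimum at the reactant end of the path; H2-O4 is 1.72 Å long (bond order 0.11), H2-C2 is 1.12 Å long (0.81), S5-S9 is 2.42 Å long (0.65).

The transition state is the next place to ask about. Where on the path does it lie? The transition state is reached at 51% of the stretch of the path in which the bonds change. And how do the three bonds stand at that place? 51% into the stretch of the path in which the bonds change, the electronic energy at B3LYP-D3(BJ)/def2-SVP in the gas phase stands at 14.4 kcal/mol above the minimum at the reactant end of the path; H2-O4 is 1.23 Å long (bond order 0.45), H2-C2 is 1.38 Å long (0.43), S5-S9 is 2.53 Å long (0.47).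

How high is the barrier? The climb comes out as a 14.4 kcal/mol barrier in electronic energy above the minimum at the reactant end of the path at B3LYP-D3(BJ)/def2-SVP in the gas phase. Beside it, the calculation places a 24.0 kcal/mol barrier in electronic energy above the minimum at the reactant end of the path at ωB97M-V/def2-TZVP//B3LYP-D3(BJ)/def2-SVP in the gas phase.

Is this transition state early, central or late by the bond orders? Early or late is judged here by the bond orders: on average the three forming and breaking bonds have come 52% of their way at the transition state (early under 40%, late over 60%), which makes it central; the place on the way, in per cent of the stretch, is a second measure. Which of H2-C2 and H2-O4 has come further there? H2-C2 and H2-O4 are about equally far along at the transition state.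

Do H2-C2 and H2-O4 change together or one after the other? Along the path H2-C2 and H2-O4 change together. At what place on the path has each of the three bonds made half of its change? H2-O4 has made half of its change by 51% of the stretch of the path in which the bonds change; H2-C2 has made half of its change by 50% of that stretch; S5-S9 has made half of its change by 52% of that stretch.

The bonds to look at once more are H2-O4, H2-C2 and S5-S9. 98% into the stretch of the path in which the bonds change, the electronic energy at B3LYP-D3(BJ)/def2-SVP in the gas phase stands at 6.7 kcal/mol above the minimum at the reactant end of the path; H2-O4 is 0.99 Å long (bond order 0.79), H2-C2 is 1.95 Å long (0.08), S5-S9 is 2.78 Å long (0.20). For the step as a whole, the calculation finds a reaction energy that comes to 5.5 kcal/mol in electronic energy between the minima at the two ends of the path at B3LYP-D3(BJ)/def2-SVP in the gas phase. The def2-SVP basis is too small for the bonds of oxidised sulfur. With the geometries unchanged, a better level, ωB97M-V/def2-TZVP, gives this step a reaction energy of +15.8 kcal/mol.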